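Look at the board, here is the reaction as drawn: `COc1cc2c(C[OH:6])coc2cc1C.CN(C)c1cc[n+:8]([C:2](C)=O)cc1.CC(C)C(=O)[O-:5]>>COc1cc2c(C[O:6][C:2](C)=O)coc2cc1C.CC(C)C(=O)[OH:5].CN(C)c1cc[n:8]cc1`. In kind, the step is an acyl transfer from an acyl pyridinium ion to an alcohol, with a carboxylate taking the proton.

What can you read off the drawing? O6 is the hydroxyl oxygen of the substrate, and it carries H6. C2 is the acetyl carbon, bonded to the ring nitrogen N8, and N8 bears a formal positive charge. O5 is an oxygen of the isobutyrate, which bears a formal negative charge. On the two sides of the arrow you see that O6-C2 forms and H6-O5 forms, while C2-N8 breaks and O6-H6 breaks.

The forecaster was shown the drawings, the changing bonds, the method and the questions, and no number. What would you expect for the barrier? The forecaster pictured the reactants in the gas phase as a tight ion pair. It reasoned that some of that attraction would be given up for attack at C2. It thought a bare carboxylate should be a strong base in the gas phase, and that the acyl carbon should be strongly electrophilic. The dimethylamino-stabilised pyridine was expected to be a good leaving group. The forecaster also reasoned that the neutralisation of charge should pull down the energy of the transition state.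

And the lengths? C2-N8 should be stretched well beyond its length in the reactants. The forecaster expected a substantially shared proton, since attack by O6 should be driven by its deprotonation. O6-H6 should be clearly elongated, and the proton should not sit completely on O5.

Now for the calculation. The coordinates and energies are those of a neural network potential, OrbMol v2. The potential aims to copy ωB97M-V with def2-TZVPD. A small network taught on similar steps at the potential's target DFT level corrected each electronic energy. Gas-phase electronic energy is meant, counted from the reactant-side minimum; at the reactant end the molecules lie together as a single complex.

How high is the climb? The calculation yields an activation barrier of 6.7 kcal/mol. The blind guess of 10.0 kcal/mol for the barrier was 3.3 kcal/mol too high. For the step as a whole, you have an energy of reaction of -13.5 kcal/mol, from the first minimum to the last, the products staying together as one complex. The start is one located arrangement of the partners, in one conformer, which need not be the lowest.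

Turn now to the bonds, with one definition: GFN2-xTB yielded the bond orders, of Wiberg's kind. What do the new bonds look like? The saddle point has an O6-C2 separation of 1.94 Å at the saddle point and a bond order of 0.32 for O6-C2. In the products you find O6-C2 at 1.37 Å at the path's product end. The proton's new partner appears at the transition state with H6-O5 of length 1.23 Å at the saddle and a bond order of 0.40 for H6-O5. The products show H6-O5 measuring 0.98 Å at the path's end.

What about the bond to the pyridine ring? The reactants show C2-N8 measuring 1.48 Å at the start of the path. The optimised saddle point has a C2-N8 distance of 1.53 Å. The guess of 1.80 Å for C2-N8 came out 0.27 Å too long. That same structure carries a bond order of 0.82 for C2-N8.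

And the proton on O6? The saddle point gives a bond order of 0.42 for O6-H6. The reactants show O6-H6 of length 1.00 Å at the start of the path. The saddle point has O6-H6 at 1.18 Å. The forecast of 1.20 Å for O6-H6 proved 0.02 Å too long. The electronic energies include no zero-point energy, while a hydrogen moves in this step. The path ends with the pyridine off the carbon, and a shallow adduct in between cannot be ruled out at the reference level.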